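`C[C@H:6](C=O)[CH2:2][N+:7](C)(C)[O-:3]>>C[C:6](C=O)=[CH2:2].C[N:7](C)[OH:3]`

`C[C@@H:6](C(F)(F)F)[CH2:2][N+:7](C)(C)[O-:3]>>C[C:6](C(F)(F)F)=[CH2:2].C[N:7](C)[OH:3]`

Each of the two reactions drawn here, read from left to right, is a Cope elimination.

Both the formyl member and the trifluoromethyl member share one reacting core. Each reactant is a tertiary amine oxide: N7 carries two methyl groups, the formally negative oxygen O3 and the methylene carbon C2, and bears the formal positive charge. C2 is bonded to C6, a carbon that carries H6, a methyl group and the one group that differs. In both reactions the same bonds change: H6-O3 forms, H6-C6 breaks, C2-N7 breaks, and C6-C2 rises to a double bond. The group that differs is a formyl group in the formyl member and a trifluoromethyl group in the trifluoromethyl member. It is attached directly to C6, a reacting atom that loses its bond to H6, and none of its own bonds is among those drawn as forming or breaking. Each reaction gives two products. One is an alkene whose double bond joins C6 and C2, with C2 a terminal methylene and C6 carrying the methyl group and the formyl or trifluoromethyl group. The other, the same for both members, is a hydroxylamine: N7 keeps its two methyl groups and its bond to O3, which now carries the former H6.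

The barriers are given in electronic energy, all of them at B3LYP-D3(BJ)/def2-SVP; which barrier is the lower is said only for gaps over 1.0 kcal/mol; the energies in both media rest on the geometries optimised in the gas phase; the two barriers have the same kind of zero: the reactant at its lowest located minimum.

In the gas phase one finds a barrier of 8.7 kcal/mol for the formyl member and of 15.8 kcal/mol for the trifluoromethyl member; between the two lies a gap of 7.1 kcal/mol, the formyl member being the lower.

The formyl member's barrier stands at 9.8 kcal/mol and the trifluoromethyl member's at 17.9 kcal/mol in a conductor-like polarizable continuum model of toluene: the formyl member has the lower barrier, by 8.1 kcal/mol.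

From the gas phase to the conductor-like model of toluene the formyl member's barrier moves by +1.1 kcal/mol and the trifluoromethyl member's by +2.1 kcal/mol: the gap (the trifluoromethyl member's barrier less the formyl member's) goes from +7.1 kcal/mol to +8.1 kcal/mol and so moves by 1.0 kcal/mol.

Among 65 counted pairs that 82 reactions of the class form, a single barrier moves by a median of 2.3 kcal/mol, the gap of a pair by a median of 0.7 kcal/mol, signs left aside; eight of ten gaps stay within 1.3 kcal/mol; where the gap is called in the gas phase, in 57 pairs, the order holds in the conductor-like model of toluene in 47, turns in none and is too close to call in 10; the class's count takes in this pair too.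

With a further pair of the class in view, the gap in the gas phase carries over to the conductor-like model of toluene as it is, within 1.3 kcal/mol in eight cases of ten; a single barrier is another matter: its median move, 2.3 kcal/mol, is at least twice the gap's, 0.7 kcal/mol; how true the continuum model is lies outside these numbers.

With 1.0 kcal/mol, the move of this pair's gap lies within the allowance of 1.3 kcal/mol; and the order stands: the lower barrier is the formyl member's in the gas phase and in the conductor-like model of toluene.

How often such an estimate holds was counted on some computed cases of the class; for further cases it may hold less often.

B3LYP-D3(BJ)/def2-SVP puts the gas-phase barriers too low: on the same geometries ωB97M-V/def2-TZVP gives 12.4 kcal/mol for the formyl member and 23.5 kcal/mol for the trifluoromethyl member.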